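The groups on the reacting atoms can be read straight off `[CH:4]#[N+:1][CH2-:9].CC[N:7]=[C:3](C)C>>CC[N:7]1[CH2:9][N:1]=[CH:4][C:3]1(C)C`. The step drawn here, read from left to right, is a 1,3-dipolar cycloaddition of a nitrile ylide to an imine. In the ylide `[CH:4]#[N+:1][CH2-:9]`, C4 carries one hydrogen and a triple bond to the positively charged N1, and C9 is a methylene end with the negative charge, bonded to N1. In the imine `CC[N:7]=[C:3](C)C`, N7 carries an ethyl group and C3 carries two methyl groups, with a double bond between these two atoms. Two bonds form, C4-C3 and C9-N7, and C3-N7 drops to a single bond. The product `CC[N:7]1[CH2:9][N:1]=[CH:4][C:3]1(C)C` is a five-membered ring with a double bond between C4 and N1, where the ylide has its triple bond, and it carries no formal charges. Geometries from B3LYP-D3(BJ)/def2-SVP; on them electronic energies in the gas phase, barriers from the separated molecules. From M06-2X/def2-TZVP to ωB97M-V/def2-TZVP this step's barrier goes from 9.8 kcal/mol to 9.3 kcal/mol: by -0.5 kcal/mol. In its class, 30 steps computed alike, the same change comes to -0.4 kcal/mol in the median and to between -0.7 kcal/mol and -0.1 kcal/mol in eight of ten: this step lies inside that span. Take the barrier at M06-2X/def2-TZVP of a next step computed alike and add the median of its class; the barrier at ωB97M-V/def2-TZVP should lie within 0.3 kcal/mol of that: of the steps counted, eight of ten or more bear that out. 0.5 kcal/mol is this step's miss with nothing added, 0.1 kcal/mol its miss with the median added (9.8 kcal/mol gives 9.4 kcal/mol, against 9.3 kcal/mol at ωB97M-V/def2-TZVP); the second is within the allowance. This step is one of the 30 steps counted.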